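`CS[C:6]([O:4][CH2:8][C:9](c1ccncc1)=[CH2:2])=[S:3]`

S3-C2 has to be made and O4-C8 has to be broken in `CS[C:6]([O:4][CH2:8][C:9](c1ccncc1)=[CH2:2])=[S:3]>>CS[C:6](=[O:4])[S:3][CH2:2][C:9](c1ccncc1)=[CH2:8]`.

On the left, C6 carries a sulfur with a methyl group, holds S3 by a double bond and holds O4 by a single bond. O4 is joined to the methylene carbon C8, C8 to C9, and C9 to the methylene end C2 by a double bond. C9 also bears a pyridine ring, attached at its carbon opposite the ring nitrogen. On the right, S3 is bonded to C2, and O4 has lost its link to C8. C6-O4 rises to a double bond, S3-C6 drops to a single bond, C8-C9 rises to a double bond and C9-C2 drops to a single bond. The atoms S3, C6, O4, C8, C9 and C2 form a chain: S3 and C2 stand at its two ends, and O4-C8 is its middle link.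

The step drawn here, read from left to right, is a concerted [3,3] rearrangement of an O-allylic thiono compound to the S-allylic thiolo compound.

For everything that comes next, the level is B3LYP-D3(BJ)/def2-SVP in the gas phase and the energies are given in electronic energy, unless something else is named; a barrier is counted from the minimum at the reactant end of the path. In the same way, the bond orders are of Wiberg's kind, in the IAO basis.

How far apart do S3 and C2 stand, and how long is O4-C8, near the start of the stretch in which the bonds change? 3% into the stretch of the path in which the bonds change, the electronic energy at B3LYP-D3(BJ)/def2-SVP in the gas phase stands at 13.4 kcal/mol above the minimum at the reactant end of the path; S3-C2 is 2.82 Å long (bond order 0.05), O4-C8 is 1.48 Å long (0.85).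

Where does the transition state lie? The transition state comes at 40% of the stretch of the path in which the bonds change. There the reacting atoms S3, C6, O4, C8, C9 and C2 form a ring of six atoms, in a boat shape: they lie roughly as in the boat form of cyclohexane, not as in its chair form.

How much of their change in bond order have S3-C2 and O4-C8 made at that saddle point? The two forming and breaking bonds have made 42% of their change in bond order at the transition state, on average: by that measure (under 40% early, over 60% late) it is central; where it lies on the way, in per cent of the stretch, is another measure.

How high is the saddle point? The calculation gives a 24.5 kcal/mol barrier in electronic energy above the minimum at the reactant end of the path at B3LYP-D3(BJ)/def2-SVP in the gas phase. Beside it stands a 29.7 kcal/mol barrier in electronic energy above the minimum at the reactant end of the path at ωB97M-V/def2-TZVP//B3LYP-D3(BJ)/def2-SVP in the gas phase.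

Along the path the bonds change in one stage.

What do S3-C2 and O4-C8 look like near the close of that stretch? 97% into the stretch of the path in which the bonds change, the electronic energy at B3LYP-D3(BJ)/def2-SVP in the gas phase stands at 4.4 kcal/mol above the minimum at the reactant end of the path; S3-C2 is 1.98 Å long (bond order 0.89), O4-C8 is 2.43 Å long (0.04).

The point at 97% of that stretch is not the path's end: its energy stands 15.1 kcal/mol above the minimum at the product end of the path. The step comes out with a reaction energy in electronic energy between the minima at the two ends of the path at B3LYP-D3(BJ)/def2-SVP in the gas phase that comes to -10.7 kcal/mol.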